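`C[S@@:3](=[O:1])[C:2]1([CH2:6]C#N)CCCCCC1`

How far does the barrier of this step move between the two kinds of calculation, and what do I allow for on the next step of its kind?

Look at the groups on the drawing: C2 is a ring carbon carrying the sulfinyl sulfur S3, and next to it stands C6, a methylene carbon with a cyano group: `C[S@@:3](=[O:1])[C:2]1([CH2:6]C#N)CCCCCC1>>C[S:3][OH:1].N#C[CH:6]=[C:2]1CCCCCC1`. As drawn, from left to right, this step is a sulfoxide syn elimination.

The reactant is built on a seven-membered carbocycle. S3 bears a methyl group and the doubly bonded oxygen O1, and its third bond goes to C2. C2 is quaternary: besides S3 and C6 it has two ring carbons. C6 has two hydrogens, of which H6 is the one that moves, and the cyano carbon. The H6-O1 bond forms, the H6-C6 bond breaks, the C2-S3 bond breaks, S3-O1 drops to a single bond, and C6-C2 rises to a double bond. One product, `C[S:3][OH:1]`, has S3 bearing the methyl group and a hydroxyl oxygen; the other, `N#C[CH:6]=[C:2]1CCCCCC1`, is an alkene in which C2 bears the two ring carbons and C6 bears the cyano group and one hydrogen.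

Geometries from B3LYP-D3(BJ)/def2-SVP; on them electronic energies in the gas phase, barriers from the reactant at its lowest located minimum. +1.0 kcal/mol: by so much this step's barrier moves from B3LYP/def2-SVP, 16.2 kcal/mol, to B3LYP-D3(BJ)/def2-SVP, 17.2 kcal/mol. In its class the 121 steps computed alike have a median move of +1.0 kcal/mol; eight of ten are found in the span from +0.1 kcal/mol to +2.1 kcal/mol: this step lies inside that span. Here the allowance outweighs the class's median move, +1.0 kcal/mol; the barrier at B3LYP-D3(BJ)/def2-SVP of a next step computed alike is estimated by its barrier at B3LYP/def2-SVP with the class's median added, give or take 1.1 kcal/mol: eight of ten or more of the steps counted came within the allowance. Left as they are, this step's two barriers are 1.0 kcal/mol apart; the sum comes to 17.2 kcal/mol with the median, 0.0 kcal/mol away: within the allowance. The 121 steps counted include this step. B3LYP-D3(BJ)/def2-SVP puts this step's barrier too low: on the same geometries ωB97M-V/def2-TZVP gives 27.1 kcal/mol.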